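Start with the groups on the reacting atoms in `CC[C:9](C)=[N+:7]=[N-:3].CO[CH:5]=[CH2:6]>>CC[C@:9]1(C)[N:7]=[N:3][C@@H:5](OC)[CH2:6]1`. The step drawn here, read from left to right, is a 1,3-dipolar cycloaddition of a diazo compound to an alkene.

On the left stands the diazo compound, `CC[C:9](C)=[N+:7]=[N-:3]`. Its carbon C9 carries a methyl group and an ethyl group and has no hydrogen. C9 is double-bonded to N7, and N7 is double-bonded to the end nitrogen N3. As drawn, N7 bears the positive formal charge and N3 the negative one, and N3 has no other neighbour. The partner is methyl vinyl ether, `[CH2:6]=[CH:5]OC`. Its two alkene carbons differ. C5 carries one hydrogen and the methoxy group, attached through its oxygen. C6 is the methylene end, with two hydrogens and no other group.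

Now the bonds. Two bonds form. The new bond C9-C6 links the diazo carbon to the methylene end of the alkene. The new bond N3-C5 links the end nitrogen to the alkene carbon that carries the methoxy group. C9-N7 drops to a single bond, and C6-C5 drops to a single bond. At the saddle point the reacting atoms C9, N7, N3, C5 and C6 form a ring of five atoms.

The product is a five-membered ring with two neighbouring nitrogens joined by a double bond, and it carries no formal charges. C9 is now a quaternary ring carbon with its methyl and ethyl groups, C5 is a ring carbon with its methoxy group and one hydrogen, and C6 is a ring methylene. The drawing gives a definite configuration at both C9 and C5.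

Geometries from B3LYP-D3(BJ)/def2-SVP; on them electronic energies in the gas phase, barriers from the separated molecules. +3.6 kcal/mol: by so much this step's barrier moves from B3LYP-D3(BJ)/def2-SVP, 11.9 kcal/mol, to ωB97M-V/def2-TZVP, 15.5 kcal/mol. Of its class 633 steps are computed alike: for them that move has a median of +4.0 kcal/mol, and eight of ten lie between +3.2 kcal/mol and +5.8 kcal/mol: this step lies inside that span. In eight of ten or more of these steps the class's median, added to the barrier at B3LYP-D3(BJ)/def2-SVP, gave the barrier at ωB97M-V/def2-TZVP to within 1.8 kcal/mol: on a next step of the class computed alike allow for that much. On this step itself 11.9 kcal/mol with the median added gives 15.9 kcal/mol, 0.4 kcal/mol from the 15.5 kcal/mol at ωB97M-V/def2-TZVP: within that allowance.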